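The forecaster could see the structures, the bonds that change, the level and the medium, and so can you; it could see no number from the calculation. You have the same drawing in front of you: `C(OC[C@@H]1CCC[N:3](C1)C)(C(C)(c1ccccc1)c1ccccc1)=O.C[CH2:2][Br:6]>>CC(C(=O)OC[C@@H]1CCC[N@@+:3](C)([CH2:2]C)C1)(c1ccccc1)c1ccccc1.[Br-:6]`. What happens here is a substitution of halide by a tertiary amine.

Now read the drawing. The substrate holds a six-membered ring with an ester side chain. Its ring nitrogen is N3, which carries a methyl group. C2 is the methylene carbon of the bromoethane, bonded to Br6. Between the two sides, N3-C2 forms and C2-Br6 breaks. Two neutral molecules stand on the left, and a cation and a bromide ion stand on the right.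

What would you have said from that alone? The forecaster reasoned that opposite charges arising from two neutral molecules should push the barrier up. It thought the tertiary amine a fairly good nucleophile. The forecaster expected the methyl group on C2 to add to the barrier. Bromide should help as a leaving group. It judged that the balance of these effects would give its figure for the barrier.

And the lengths? The forecaster pictured a late transition state, and it expected C2-Br6 to be strongly stretched. It reasoned that N3-C2 should be well formed yet clearly longer than in the product. It thought the groups around N3 and C2 would keep that bond from closing too far.

Now to the calculation. For the energies, values are gas-phase electronic energy, counted from the separate molecules, where nothing else is named. OrbMol v2 (a neural network potential) yielded the energies and geometries.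

How high is the climb? The calculation arrives at a barrier that comes to 23.0 kcal/mol. The blind forecast of 17.0 kcal/mol for the barrier was 6.0 kcal/mol too low. The barrier is that of a single starting conformer.

Turning to the bonds, note that GFN2-xTB yielded the Wiberg bond orders and the charges. Take N3-C2. The product side has an N3-C2 length of 1.52 Å at the product end of the path. At the saddle point you find an N3-C2 bond order of 0.33 at the saddle, with N3-C2 at 2.02 Å in the transition state. The forecast of 2.10 Å for N3-C2 turned out 0.08 Å too long.

What about the bond that breaks? The reactant side has C2-Br6 at 1.96 Å at the path's reactant end. At the transition state you find a C2-Br6 bond order of 0.54 at the saddle, with a C2-Br6 separation of 2.53 Å in the transition state. The guess of 2.50 Å for C2-Br6 turned out 0.03 Å too short. The potential aims to copy ωB97M-V in def2-TZVPD.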